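In `CCOC(=O)/[C:7]([C:1](C(F)(F)F)=[O:8])=[C:5](\C)[O:6][C:3](C)=O>>CCOC(=O)/[C:7](=[C:1](\C(F)(F)F)[O:8][C:3](C)=O)[C:5](C)=[O:6]`, O8-C3 forms and O6-C3 breaks. The step drawn here, read from left to right, is a 1,5-shift of an acyl group between the two oxygens of an enol ester of a 1,3-dicarbonyl compound. The reactant is built around the double bond between C7 and C5. C7 carries two carbonyl substituents: the ethyl ester group, which takes no part in the bond changes, and the trifluoroacetyl group, attached through its carbonyl carbon C1. C1 bears the trifluoromethyl group and is double-bonded to O8. C5 carries a methyl group and the enol oxygen O6. O6 is bonded to C3, the carbonyl carbon of an acetyl group, and C3 bears a methyl group and its own carbonyl oxygen, which stays on it throughout. As drawn, the methyl group on C5 stands cis to the ester group across the double bond, which places O6 on the same side as C1. The atoms between the two oxygens run O6, C5, C7, C1, O8, and C3 passes from one end of that chain to the other. O8-C1 drops to a single bond, and C1-C7 rises to a double bond; C7-C5 drops to a single bond, and C5-O6 rises to a double bond. The product, `CCOC(=O)/[C:7]([C:5](C)=[O:6])=[C:1](/[O:8][C:3](C)=O)C(F)(F)F`, has its carbon-carbon double bond between C7 and C1; C1 bears the trifluoromethyl group and the acetylated oxygen O8, C5 is the carbonyl carbon of a methyl ketone, and C7 still carries the ester group. Geometries from B3LYP-D3(BJ)/def2-SVP; on them electronic energies in the gas phase, barriers from the reactant at its lowest located minimum. The barrier of this step: 12.7 kcal/mol at B3LYP-D3(BJ)/def2-SVP; 12.9 kcal/mol at B3LYP-D3(BJ)/def2-TZVP; the move, +0.2 kcal/mol. Of its class 160 steps are computed alike: for them that move has a median of -0.1 kcal/mol, and eight of ten lie between -0.5 kcal/mol and +0.7 kcal/mol: this step lies inside that span. The class's median move, -0.1 kcal/mol, is small: what counts on a next step of this class computed alike is the allowance: the barrier at B3LYP-D3(BJ)/def2-SVP with the median added came within 0.8 kcal/mol of the barrier at B3LYP-D3(BJ)/def2-TZVP in eight of ten or more of these steps. Held against this step: the sum, 12.6 kcal/mol, lies 0.3 kcal/mol from the barrier at B3LYP-D3(BJ)/def2-TZVP, 12.9 kcal/mol: inside the allowance.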